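Student: How far does the computed barrier of this cycloaddition depend on the level at which it is evaluated?

Tutor: Start with the bonds. In `COC/[CH:3]=[CH:1]/[CH:6]=[CH2:8].O=C[CH:4]=[CH2:5]>>COC[C@@H:3]1[CH:1]=[CH:6][CH2:8][C@H:4](C=O)[CH2:5]1` two new bonds have to be made: C8-C4 forms and C3-C5 forms. The drawn structures show what happens to the rest. C8-C6 drops to a single bond, C1-C3 drops to a single bond, and C4-C5 drops to a single bond. Between them, C6-C1 rises to a double bond. No bond breaks outright.

The diene `[CH2:8]=[CH:6]/[CH:1]=[CH:3]/COC` carries a methoxymethyl group on C3, and its other reacting end, C8, is a plain methylene end. In `[CH2:5]=[CH:4]C=O` the aldehyde group stands on C4, and C5 is the methylene end. The product `COC[C@@H]1C=CC[C@H](C=O)C1` is a cyclohexene with both groups still on those carbons. At the saddle point the reacting atoms form a ring of six atoms; its shape is endo, with the diene s-cis.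

The saddle point and the minima on both sides were optimised at B3LYP-D3(BJ)/def2-SVP, and every other level is a single point on those structures. Before any energy, the convention: barriers are counted from the separated molecules; unless something else is named they are given in electronic energy, in the gas phase, at B3LYP-D3(BJ)/def2-SVP.

Now the open questions. What does the dispersion term do to this barrier? What does a change of basis set do, and what a change to each of the other levels?

Take the dispersion term to begin with: at B3LYP-D3(BJ)/def2-SVP, in electronic energy, the D3(BJ) dispersion term lowers the barrier, counted from the separated molecules, by 10.0 kcal/mol. Next, keep the dispersion term and exchange the basis set: going from B3LYP-D3(BJ)/def2-SVP to B3LYP-D3(BJ)/6-31G(d)//B3LYP-D3(BJ)/def2-SVP, in electronic energy in the gas phase, moves the barrier, counted from the separated molecules, by 0.1 kcal/mol, which counts as about the same. Then comes the third of the other levels: going from B3LYP-D3(BJ)/def2-SVP to M06-2X/6-31G(d)//B3LYP-D3(BJ)/def2-SVP, in electronic energy in the gas phase, raises the barrier, counted from the separated molecules, by 2.2 kcal/mol. For the fourth, going from B3LYP-D3(BJ)/def2-SVP to ωB97M-V/def2-TZVP//B3LYP-D3(BJ)/def2-SVP, in electronic energy in the gas phase, raises the barrier, counted from the separated molecules, by 6.9 kcal/mol.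

You also asked about the energy of the reaction as a whole, so here is one value for orientation. For the geometry's own level the computed result is a reaction energy in electronic energy between the separate, relaxed molecules of the two sides at B3LYP-D3(BJ)/def2-SVP in the gas phase that comes to -44.4 kcal/mol.

With the shifts told, you can take in the barriers themselves, one level after another. Whenever you quote one of them, quote its level along with it. Here they stand side by side: with the saddle point and the minima on both sides kept as optimised at B3LYP-D3(BJ)/def2-SVP, the barrier in electronic energy above the separated molecules in the gas phase comes to 9.0 kcal/mol at B3LYP-D3(BJ)/def2-SVP, 19.0 kcal/mol at B3LYP/def2-SVP, 8.9 kcal/mol at B3LYP-D3(BJ)/6-31G(d), 11.3 kcal/mol at M06-2X/6-31G(d) and 16.0 kcal/mol at ωB97M-V/def2-TZVP.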